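`CC(C)/[CH:8]=[S+:3]/[O-:6].COC(=O)CC[C:9]#[CH:1]`

The ring in which the bonds change has five atoms, C8, S3, O6, C1 and C9, and the two molecules of `CC(C)/[CH:8]=[S+:3]/[O-:6].COC(=O)CC[C:9]#[CH:1]>>COC(=O)CC[C:9]1=[CH:1][O:6][S:3][C@@H:8]1C(C)C` contribute them. One molecule is a sulfine. Its C8 carries a hydrogen and an isopropyl group and is doubly bonded to S3, which bears a formal positive charge; S3 is joined to O6, which bears a formal negative charge. C8 and O6 are the two ends of this three-atom unit. The other molecule is a terminal alkyne. Its C1 carries a hydrogen, and its C9 carries a chain of two methylene groups that ends in a methyl ester group. Two bonds form: C8-C9 joins the carbon end of the sulfine to the substituted alkyne carbon, and O6-C1 joins its oxygen end to the alkyne carbon that bears the hydrogen. C8-S3 drops to a single bond, and C9-C1 drops to a double bond. The product is an uncharged ring of five atoms with one carbon-carbon double bond. C8 is now a stereocentre.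

The numbers of 36 reactions of our own computing, each, as drawn, a 1,3-dipolar cycloaddition of a sulfine (a thiocarbonyl oxide) to an alkyne, stand together on a card (a summary in numbers, counted over reactions of one class) of this reaction's class; these reactions all pair a thiocarbonyl S-oxide with a terminal alkyne; the card takes, of each reaction, the path that bonds the substituted carbon of the alkyne to the carbon end of the dipole. A barrier counts from the separated molecules; all energies are electronic, at ωB97M-V/def2-TZVP//B3LYP-D3(BJ)/def2-SVP in the gas phase. The barriers on the card centre on a median of 22.4 kcal/mol and, for eight of ten, stay between 17.3 kcal/mol and 25.4 kcal/mol. As an estimate for a member left out, the median of the others has a mean absolute error of 3.2 kcal/mol; for 31% of the members it lies within two kcal/mol. Without this reaction in the count the card's median, its estimate, is 21.8 kcal/mol. Computed for this reaction itself, the barrier is 23.0 kcal/mol. Of the card's barriers eight in ten fill a range, and this one lies inside it. By 1.2 kcal/mol the estimate is too low: a miss smaller than the card's mean error, 3.2 kcal/mol. At the saddle point, eight of ten of the card's reactions show C8-C9 at 2.26 Å to 2.40 Å; estimate 2.32 Å, calculation 2.25 Å; eight of ten of the card's reactions show O6-C1 at 1.99 Å to 2.11 Å; estimate 2.05 Å, calculation 2.12 Å.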